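I start with the drawing. Here is the methoxycarbonyl member: `COC(=O)[C:7]([C:5](C)=[CH2:4])=[CH2:1].FC(F)C[CH:6]=[O:8]>>COC(=O)[C:7]1=[C:5](C)[CH2:4][O:8][C@@H:6](CC(F)F)[CH2:1]1`. I read the groups off the reacting atoms one at a time. C1 is a bare methylene end, and so is C4. C1 is joined to C7, and C7 carries the methoxycarbonyl group. C4 is joined to C5, and C5 carries a methyl group. C7 and C5 are joined to each other, so C1, C7, C5 and C4 make one diene. The other molecule is the aldehyde `[O:8]=[CH:6]CC(F)F`. Its carbonyl carbon is C6 and its oxygen is O8. C6 carries a hydrogen and a two-carbon chain, and the end of that chain bears two fluorine atoms.

Which bonds must change? Two bonds form: C1-C6 and C4-O8. I fix that and go on. C1-C7 drops to a single bond. C5-C4 drops to a single bond. C6-O8 drops to a single bond. C7-C5 rises to a double bond. The product ring runs through C1, C6, O8, C4, C5 and C7, a ring of six atoms as drawn. At the transition state the reacting atoms form a ring of six atoms as well.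

What differs from member to member? One position only: the group on C7. The other three dienes are `[CH2:4]=[C:5](C)[C:7](=[CH2:1])F` for the fluoro member, `[CH2:4]=[C:5](C)[C:7](=[CH2:1])Cl` for the chloro member and `[CH2:4]=[C:5](C)[C:7](=[CH2:1])OC` for the methoxy member. All four share the aldehyde and the methyl group on C5. The varied group stands on an inner carbon of the diene. It sits right next to C1, and it sits next to C5 too. I group the members by the atom bound to C7. The methoxycarbonyl group binds through carbon. The methoxy group binds through oxygen. The fluoro and chloro members put a halogen atom straight on C7.

What should that group do to the barrier? The forecaster reasoned that the diene would supply the electrons to the carbonyl carbon C6. The forecaster thought that positive character would build up near C7 as C1 attaches to C6. The forecaster judged that the group on C7 would matter in two ways: through the height of the diene's occupied frontier orbital and through its help to that charge. The methoxy group should donate most strongly, and it should get the lowest barrier. The chloro group should be a weaker donor that still helps an electron-poor carbon, and it should come second. The fluoro group was thought to withdraw more strongly through the bonds, and that should put its barrier above the chloro one. The methoxycarbonyl group should lower the frontier orbital, and it should have the highest barrier of the four.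

Now I want energies. The level is ωB97M-V/def2-TZVP//B3LYP-D3(BJ)/def2-SVP in the gas phase, the energies are given in electronic energy and a barrier is counted from the separated molecules, unless something else is named. Each member's transition state is the exo one; the endo paths are not compared here. The blind forecast that the barriers would rise in the order the methoxy member, the chloro member, the fluoro member and the methoxycarbonyl member holds as far as the calculation tells them apart: in rising order of the barrier in electronic energy above the separated molecules at ωB97M-V/def2-TZVP//B3LYP-D3(BJ)/def2-SVP in the gas phase: the methoxy member, 21.7 kcal/mol; the chloro member, 23.2 kcal/mol, and the methoxycarbonyl member, 23.5 kcal/mol, and the fluoro member, 23.6 kcal/mol, about the same. I write down a range of 1.9 kcal/mol between the lowest and the highest value of the barrier in electronic energy above the separated molecules at ωB97M-V/def2-TZVP//B3LYP-D3(BJ)/def2-SVP in the gas phase in the series.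

One quantity at a time. I take the energy of the whole change from the two molecules to the ring. In rising order of the reaction energy in electronic energy between the separate, relaxed molecules of the two sides at ωB97M-V/def2-TZVP//B3LYP-D3(BJ)/def2-SVP in the gas phase: the methoxycarbonyl member, -35.5 kcal/mol; the chloro member, -32.9 kcal/mol; the fluoro member, -30.8 kcal/mol; the methoxy member, -27.6 kcal/mol.

Next I look inside the transition state, and I need a yardstick for the bonds. By bond order is meant the Wiberg bond order in the IAO basis, at B3LYP-D3(BJ)/def2-SVP.

The carbon-oxygen bond comes next, C4-O8. In rising order of the length of C4-O8 at the transition state: the fluoro member, 2.09 Å, and the methoxycarbonyl member, 2.09 Å, and the chloro member, 2.11 Å, about the same; the methoxy member, 2.22 Å. In rising order of the share of its change in bond order that C4-O8 has made at the transition state: the methoxy member, 26%; the chloro member, 32%, and the fluoro member, 33%, and the methoxycarbonyl member, 34%, about the same.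

Now C1-C6, one member at a time. C1-C6 has made 47% of its change in bond order at the transition state of the methoxycarbonyl member. C1-C6 has made 51% of its change in bond order at the transition state of the fluoro member, and at the transition state of the fluoro member, C1-C6 is further along than C4-O8. C1-C6 has made 49% of its change in bond order at the transition state of the chloro member, and at the transition state of the chloro member, C1-C6 is further along than C4-O8. C1-C6 has made 56% of its change in bond order at the transition state of the methoxy member, and at the transition state of the methoxy member, C1-C6 is further along than C4-O8.

I want one figure per member for the pair of new bonds. The two forming bonds have made 41% of their change in bond order on average at the transition state of the methoxycarbonyl member, and the two forming bonds have made 42% of their change in bond order on average at the transition state of the fluoro member. The two forming bonds have made 41% of their change in bond order on average at the transition state of the chloro member, and the two forming bonds have made 41% of their change in bond order on average at the transition state of the methoxy member.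

How evenly do the two new bonds move? I take the members in pairs. I read a synchronicity of 0.84 at the transition state of the methoxycarbonyl member and a synchronicity of 0.78 at the transition state of the fluoro member. Next to those I set a synchronicity of 0.79 at the transition state of the chloro member and a synchronicity of 0.63 at the transition state of the methoxy member.

My last question is where the saddle point sits on the path. The transition state is central in all four members.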